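`Fc1ccccc1[C:1]#[N+:4][CH-:3][C:8]1=[C:6]([CH3:10])CCC1`

Take the bond H10-C1, which has to be made, and the bond H10-C10, which has to be broken, in this reaction: `Fc1ccccc1[C:1]#[N+:4][CH-:3][C:8]1=[C:6]([CH3:10])CCC1>>Fc1ccccc1/[CH:1]=[N:4]/[CH:3]=[C:8]1/CCC[C:6]1=[CH2:10]`. The step drawn here, read from left to right, is a [1,6] shift of hydrogen from a methyl group, cis to the dipole on the far carbon of the vinyl group, to the nitrile carbon of a C-vinyl nitrile ylide, giving a 2-azatriene.

What does the reactant hold? Start at C1. It is the nitrile carbon, it bears a benzene ring with a fluorine on the ring carbon next to the point of attachment, and it is joined by a triple bond to N4. N4 carries a formal positive charge and is also bonded to C3. C3 carries a formal negative charge and one hydrogen, and it is bonded to C8. Where is the vinyl group? C8 and C6 are joined by a double bond, and both belong to a five-membered ring completed by three methylene carbons. C6 bears the methyl group, whose carbon is C10, and H10 is one of the three hydrogens on C10. What lies between the two ends? The chain C10, C6, C8, C3, N4, C1 runs through six atoms, and H10 passes from one end of it to the other.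

What is new in the product? C1 now bears the former H10 and has a double bond to N4. C10-C6 rises to a double bond, which makes C10 a methylene end on C6. C8-C3 rises to a double bond, and C6-C8 drops to a single bond. The product carries no formal charges.

One level throughout, B3LYP-D3(BJ)/def2-SVP, gas phase, geometries and harmonic frequencies included; in this class one molecule passes through the saddle point; each barrier is taken from the reactant at its lowest located minimum. To the electronic barrier is added the change in zero-point energy, the energy that a molecule's vibrations keep even at absolute zero. The electronic barrier of this step, 14.9 kcal/mol, becomes 12.8 kcal/mol with zero-point energy: the correction amounts to -2.1 kcal/mol. A median correction of -2.2 kcal/mol comes from 166 counted steps of the class; the range -2.5 kcal/mol to -2.0 kcal/mol covers four of five; the step told here lies inside that range. Taking 2.2 kcal/mol off the electronic barrier of each of these steps gave the one with zero-point energy to within 0.3 kcal/mol in at least four cases in five: the margin to keep. Here: 12.7 kcal/mol with the median correction, 12.8 kcal/mol by the calculation: 0.1 kcal/mol apart, inside the margin.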